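Let us start with what the forecaster has on the board and what it lacks. It has the two drawn reactants, the drawn product, the list of bonds that change, and the question. It has no geometry and no energy of any kind. Here is the whole reaction with its labels: `Cl[C:5]([CH:9]=[CH2:2])=[CH2:1].C[C:7]([N+](=O)[O-])=[CH2:3]>>C[C@@:7]1([N+](=O)[O-])[CH2:2][CH:9]=[C:5](Cl)[CH2:1][CH2:3]1`. To fix names, partner A is `[CH2:2]=[CH:9][C:5](=[CH2:1])Cl`, which bears C1, C2, C5 and C9, and partner B is `[CH2:3]=[C:7](C)[N+](=O)[O-]`, which bears C3 and C7. On the drawn structures C5 carries the chlorine, C7 carries a methyl group and the nitro group, and C1, C2 and C3 are methylene ends. The new bonds are C1-C3 and C2-C7, and the drawn product is a six-membered ring with one double bond left in it.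

Now the reasoning from the structures alone. The forecaster reasoned that the nitro group pulls electron density out of the alkene and makes C3 its most electrophilic site. It thought that the chlorine on C5 polarises the four-carbon unit so that C1 would be the more nucleophilic end. The forecaster concluded that the bond joining these two sites should run ahead, and that C1-C3 should be the shorter of the two at the saddle point. C2-C7 was expected to lag and still be long, since the forecaster judged C7 to be the less electrophilic alkene carbon and to be encumbered by its two substituents. For the barrier, the forecaster argued that the nitro group should bring it below that of an unactivated pair, while the methyl group on C7 should push it back up somewhat. With one bond fairly advanced and the other long, the forecaster pictured a central transition state.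

We turn to the optimised saddle point, where the reacting atoms form a ring of six atoms in the endo shape, with a single imaginary frequency of 437i cm-1. We take the methylene-to-methylene contact as our opening distance, and the geometry has C1-C3 at 2.08 Å at the transition state. On that distance, the forecast of 2.10 Å for C1-C3 is 0.02 Å longer than the calculated value and counts as a hit. The other contact, the one that ends at the carbon with the nitro group, appears as C2-C7 at 2.53 Å. The forecast of 2.62 Å for C2-C7 is 0.09 Å longer than the calculated value and counts as a hit.

Next we want the height of the saddle point, and for that we need a convention: what follows is electronic energy at ωB97M-V/def2-TZVP on geometries from B3LYP-D3(BJ)/def2-SVP in the gas phase wherever nothing else is named, with each barrier counted from the separated molecules. Several functionals were tried on one set of geometries, and we quote two of them on the way. One gives a barrier of 10.0 kcal/mol in electronic energy above the separated molecules at B3LYP-D3(BJ)/def2-SVP in the gas phase. Another gives a barrier of 16.2 kcal/mol in electronic energy above the separated molecules at M06-2X/def2-TZVP//B3LYP-D3(BJ)/def2-SVP in the gas phase. The reference value on our board is a barrier of 17.5 kcal/mol in electronic energy above the separated molecules at ωB97M-V/def2-TZVP//B3LYP-D3(BJ)/def2-SVP in the gas phase. For the energy, then, the blind forecast of 16.0 kcal/mol for the barrier in electronic energy above the separated molecules at ωB97M-V/def2-TZVP//B3LYP-D3(BJ)/def2-SVP in the gas phase lies 1.5 kcal/mol under the calculated value and counts as a hit.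

What remains is where along the path this saddle point sits, and bond orders are the tool for that. A word on definitions: the bond orders are of Wiberg's kind, in the IAO basis and the charges are IAO charges, at B3LYP-D3(BJ)/def2-SVP. Bond by bond, C1-C3 stands at 45% of its change in bond order at the transition state, and C2-C7 stands at 21% of its change in bond order. Averaging over the pair, the two forming bonds have made 33% of their change in bond order on average. As to the position of the saddle point, the blind forecast that the transition state would be central does not hold: this is an early transition state.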